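`C/[CH:4]=[CH:2]/[CH:5]=[CH2:8].COC(=O)[CH:7]=[CH2:3]`

Two new bonds have to be made here, and you can name them by their atoms: either C8-C3 and C4-C7, or C8-C7 and C4-C3. What gets broken? Nothing outright. C8-C5 drops to a single bond. C2-C4 drops to a single bond. C3-C7 drops to a single bond. C5-C2 rises to a double bond. Those four changes belong to every path you will meet today, and only the pair of new bonds differs.

Now look at the carbons. The diene is `C/[CH:4]=[CH:2]/[CH:5]=[CH2:8]`: the methyl group stands on C4, and C8 is its methylene end. The other partner is `COC(=O)[CH:7]=[CH2:3]`: the ester group stands on C7, and C3 is its methylene end. The pairing with C4-C7 joins the two carbons that carry groups, and this is the ortho pairing. The pairing with C4-C3 leaves C3 between C4 and C7 in the ring, and this is the meta pairing. Either way a ring of six atoms closes.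

Each pairing goes by two names, endo and exo, and that makes four paths from one start. On the endo ortho path the reaction is `C/[CH:4]=[CH:2]/[CH:5]=[CH2:8].COC(=O)[CH:7]=[CH2:3]>>COC(=O)[C@@H:7]1[C@H:4](C)[CH:2]=[CH:5][CH2:8][CH2:3]1`. The products are `COC(=O)[C@H]1CCC=C[C@H]1C` for endo ortho, `COC(=O)[C@@H]1CC=C[C@H](C)C1` for endo meta, `COC(=O)[C@H]1CC=C[C@H](C)C1` for exo meta and `COC(=O)[C@H]1CCC=C[C@@H]1C` for exo ortho.

So what is open? How far have the new bonds come at each transition state? How high is each barrier? Do the names ortho, meta, endo and exo separate those barriers at all?

One note before you judge any bond: bond orders are Wiberg bond orders in the IAO basis, at B3LYP-D3(BJ)/def2-SVP. On all four paths the reacting atoms form a ring of six atoms, and the ester carbonyl group is s-cis to the reacting C3-C7 double bond.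

Begin with endo ortho. The optimised structure has 2.06 Å for C8-C3 and 2.50 Å for C4-C7 at the transition state of the endo ortho path. Here the two forming bonds have made 36% of their change in bond order on average. And how high is this saddle point? Energies are given in electronic energy at ωB97M-V/def2-TZVP//B3LYP-D3(BJ)/def2-SVP in the gas phase, unless something else is named, and a barrier is counted from the separated molecules. On that footing, this path has a barrier on the endo ortho path of 16.2 kcal/mol in electronic energy above the separated molecules at ωB97M-V/def2-TZVP//B3LYP-D3(BJ)/def2-SVP in the gas phase.

Move to the meta pairing with the endo name, where you find 2.37 Å for C8-C7 and 2.14 Å for C4-C3 at the transition state of the endo meta path. In this structure the two forming bonds have made 35% of their change in bond order on average. The calculation then assigns a barrier on the endo meta path of 17.3 kcal/mol in electronic energy above the separated molecules at ωB97M-V/def2-TZVP//B3LYP-D3(BJ)/def2-SVP in the gas phase.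

Keep the meta pairing and change the name to exo, and you find 2.39 Å for C8-C7 and 2.13 Å for C4-C3 at the transition state of the exo meta path. Again, the two forming bonds have made 35% of their change in bond order on average. For its height you have a barrier on the exo meta path of 17.5 kcal/mol in electronic energy above the separated molecules at ωB97M-V/def2-TZVP//B3LYP-D3(BJ)/def2-SVP in the gas phase.

The last of the four is exo ortho, with 2.05 Å for C8-C3 and 2.53 Å for C4-C7 at the transition state of the exo ortho path. Here too, the two forming bonds have made 35% of their change in bond order on average. Its computed height is a barrier on the exo ortho path of 16.5 kcal/mol in electronic energy above the separated molecules at ωB97M-V/def2-TZVP//B3LYP-D3(BJ)/def2-SVP in the gas phase.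

Now set the two ortho paths side by side: the barrier in electronic energy above the separated molecules at ωB97M-V/def2-TZVP//B3LYP-D3(BJ)/def2-SVP in the gas phase of the endo ortho path and that of the exo ortho path lie 0.3 kcal/mol apart, which counts as about the same. The endo ortho path and the exo ortho path lie too close to name a winner. And the meta paths beside endo ortho? The barrier in electronic energy above the separated molecules at ωB97M-V/def2-TZVP//B3LYP-D3(BJ)/def2-SVP in the gas phase on the endo meta path, 17.3 kcal/mol, is higher than that on the endo ortho path, 16.2 kcal/mol. For the exo meta path, the barrier in electronic energy above the separated molecules at ωB97M-V/def2-TZVP//B3LYP-D3(BJ)/def2-SVP in the gas phase on the endo ortho path, 16.2 kcal/mol, is lower than that on the exo meta path, 17.5 kcal/mol. Over all four you have a range of 1.3 kcal/mol between the lowest and the highest value of the barrier in electronic energy above the separated molecules at ωB97M-V/def2-TZVP//B3LYP-D3(BJ)/def2-SVP in the gas phase in the series.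

What sets the transition states apart? Ask how evenly the two new bonds are made on each path: in rising order of the synchronicity at the transition state: the exo ortho path, 0.70, and the endo ortho path, 0.71, about the same; the endo meta path, 0.82, and the exo meta path, 0.83, about the same. On the ortho paths, which of the two new bonds has come further? At the transition state of the endo ortho path, C4-C7 is less advanced than C8-C3. Likewise, at the transition state of the exo ortho path, C4-C7 is less advanced than C8-C3. And where on the way do these saddle points stand? The transition state is early in all four paths.

Finally, compare the two sides of each reaction: in rising order of the reaction energy in electronic energy between the separate, relaxed molecules of the two sides at ωB97M-V/def2-TZVP//B3LYP-D3(BJ)/def2-SVP in the gas phase: the exo ortho path, -45.5 kcal/mol, and the endo meta path, -45.2 kcal/mol, and the endo ortho path, -44.9 kcal/mol, and the exo meta path, -44.9 kcal/mol, about the same.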